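`C1C[C:7]([CH3:2])=[C:1]([C:4](C2CC2)=[O:3])C1>>C1C[C:7](=[CH2:2])/[C:1](=[C:4](/C2CC2)[OH:3])C1`

`Fc1cccc([C:4]([C:1]2=[C:7]([CH3:2])CCC2)=[O:3])c1>>Fc1cccc(/[C:4](=[C:1]2\CCC[C:7]2=[CH2:2])[OH:3])c1`

Each of the two reactions drawn here, read from left to right, is a [1,5] sigmatropic shift of hydrogen from a methyl group, cis to the carbonyl group, to the oxygen of an enone or enal, giving a dienol.

The single change between the two structures: the cyclopropyl member has a cyclopropyl group on C4, and the 3-fluorophenyl member has a 3-fluorophenyl group there, a phenyl ring with its fluorine meta to the bond to C4. Everything else in the two drawings is identical, so the rest of these notes covers both.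

Each reactant is a ketone on a cyclopentene: the five-membered ring holds one double bond, and both alkene carbons carry a substituent. C1 and C7 are those two alkene carbons. C7 bears the methyl group, whose carbon is C2, and C1 bears the carbonyl carbon C4, which is double-bonded to O3. H2 is one of the three methyl hydrogens.

Bookkeeping for the shift: H2-C2 breaks and H2-O3 forms. Along the chain between those two atoms, C2-C7 rises to a double bond, C7-C1 drops to a single bond, C1-C4 rises to a double bond and C4-O3 drops to a single bond.

The varied group stands directly on C4, an atom of that chain. C4 keeps its three neighbours, O3, C1 and the group, and its bonds to O3 and C1 change order. The bond from C4 to the group is drawn single on both sides.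

Each product is a dienol. C7 of the intact ring now carries C2 as a methylene end, C1 is double-bonded to C4 outside the ring, and C4 holds the varied group and O3, with the former H2 on O3.

The numbers compared are electronic energies in the gas phase; a gap is called only where it is larger than 1.0 kcal/mol; the energies at both levels rest on the geometries optimised at B3LYP-D3(BJ)/def2-SVP; the two barriers have the same kind of zero: the reactant at its lowest located minimum.

For the cyclopropyl member the barrier at B3LYP-D3(BJ)/def2-SVP is 29.6 kcal/mol, for the 3-fluorophenyl member it is 28.1 kcal/mol: the two lie 1.5 kcal/mol apart, and the 3-fluorophenyl member has the lower barrier.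

At ωB97M-V/def2-TZVP the calculation gives 32.5 kcal/mol for the cyclopropyl member and 31.8 kcal/mol for the 3-fluorophenyl member; at 0.7 kcal/mol apart the two are too close to call.

Set against B3LYP-D3(BJ)/def2-SVP, ωB97M-V/def2-TZVP moves the cyclopropyl member's barrier by +2.9 kcal/mol and the 3-fluorophenyl member's by +3.7 kcal/mol; taken as the 3-fluorophenyl member's barrier less the cyclopropyl member's, the gap is -1.5 kcal/mol at B3LYP-D3(BJ)/def2-SVP and -0.7 kcal/mol at ωB97M-V/def2-TZVP, a move of 0.8 kcal/mol.

Across 199 counted pairs of 138 reactions in this class, the sizes of the moves have these medians: 3.0 kcal/mol for a barrier, 0.3 kcal/mol for a gap; for eight of ten gaps the move is 0.8 kcal/mol or less; 77 of the pairs have a gap that is called at B3LYP-D3(BJ)/def2-SVP: at ωB97M-V/def2-TZVP the order is kept in 51 of these, turned round in none and too close to call in 26; this pair is one of those counted.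

If a further pair of this class is in question, the gap at ωB97M-V/def2-TZVP is estimated as the gap at B3LYP-D3(BJ)/def2-SVP, plus or minus 0.8 kcal/mol in eight cases of ten; the barriers themselves move at least twice as far: 3.0 kcal/mol in the median against 0.3 kcal/mol; these numbers leave aside how near either level comes to the truth.

Worked on this pair: a move of 0.8 kcal/mol, within the allowance of 0.8 kcal/mol; the pair's order, called at B3LYP-D3(BJ)/def2-SVP, comes too close to call at ωB97M-V/def2-TZVP.

How often such an estimate holds was counted on some computed cases of the class; for further cases it may hold less often.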